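In `[CH:2]#[N+:1][CH2-:5].CO[C:9](C)=[CH2:4]>>CO[C@@:9]1(C)[CH:2]=[N:1][CH2:5][CH2:4]1`, you have two new bonds to make, C2-C9 and C5-C4, and one double bond to reduce: C9-C4 drops to a single bond. The step drawn here, read from left to right, is a 1,3-dipolar cycloaddition of a nitrile ylide to an alkene.

So what are the two molecules? Take the nitrile ylide, `[CH:2]#[N+:1][CH2-:5]`. It is a chain of three heavy atoms: C2, N1, C5. C2 carries one hydrogen and is joined to N1 by a triple bond. N1 carries the formal positive charge and has a single bond to C5. C5 is a methylene end with the formal negative charge. Both ends of the chain are carbons, and these are the two atoms of the ylide that take up new bonds.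

Now the alkene, `[CH2:4]=[C:9](C)OC`. What sits on its double bond? C4 is a methylene end with two hydrogens. C9 carries a methoxy group and a methyl group, and it has no hydrogen. Which end meets which? As drawn, C2 pairs with the substituted carbon C9, and C5 pairs with the methylene end C4.

What becomes of the carbon-nitrogen triple bond? In `CO[C@@:9]1(C)[CH:2]=[N:1][CH2:5][CH2:4]1`, a double bond stands between C2 and N1, and the two formal charges are gone. New in this product is a five-membered ring of C9, C2, N1, C5 and C4. C9 now bears the methoxy group, the methyl group, C2 and C4, and C5 and C4 are ring methylene groups, each with two hydrogens.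

On geometries from B3LYP-D3(BJ)/def2-SVP throughout: electronic energies in the gas phase, with barriers from the separated molecules. 10.7 kcal/mol at B3LYP-D3(BJ)/def2-SVP, 13.6 kcal/mol at ωB97M-V/def2-TZVP: this step's barrier moves by +2.9 kcal/mol between the two. The class's own record, 102 steps computed alike: a median move of +2.7 kcal/mol, eight of ten from +2.2 kcal/mol to +3.2 kcal/mol: this step lies inside that span. Add the class's median to a barrier at B3LYP-D3(BJ)/def2-SVP: in eight of ten or more of these steps the sum lay within 0.5 kcal/mol of the barrier at ωB97M-V/def2-TZVP; on a next step of the class allow for as much. Tried on this step: 13.4 kcal/mol expected, 13.6 kcal/mol found at ωB97M-V/def2-TZVP: off by 0.2 kcal/mol, inside the allowance.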